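In `[CH:7]#[N+:5][CH2-:1].Fc1cccc([C:8]#[CH:2])c1>>Fc1cccc([C:8]2=[CH:2][CH2:1][N:5]=[CH:7]2)c1` two bonds have to be made, C7-C8 and C1-C2, and none has to be broken. As drawn, from left to right, this step is a 1,3-dipolar cycloaddition of a nitrile ylide to an alkyne. The ylide is a chain of three heavy atoms, C7, N5 and C1. C7 bears one hydrogen and is joined to N5 by a triple bond; N5 carries a formal positive charge and is joined by a single bond to C1, a methylene carbon with a formal negative charge. The alkyne is terminal: C2 is its end carbon and bears one hydrogen, while C8 is bonded to a benzene ring, which carries a fluorine meta to the alkyne substituent. The ends of the ylide chain are the atoms that bond to the alkyne, C7 to the ring-bearing C8 and C1 to the hydrogen-bearing C2. The triple bond C8-C2 becomes a double bond, and the carbon-nitrogen triple bond of the ylide becomes a double bond as well. The product has a new five-membered ring with one nitrogen atom in it. In that ring, C1 is a neutral methylene carbon bonded to N5 and C2, N5 is a neutral nitrogen, C7 and C2 each bear one hydrogen, and C8 bears the fluorophenyl group. The two barriers told here count from the separated molecules; in this class two molecules meet at the saddle point; all at B3LYP-D3(BJ)/def2-SVP, geometries and harmonic frequencies too, as ideal gases at 298.15 K and 1 atm each. Three terms lead from the electronic barrier to the free energy of activation: zero-point energy, thermal enthalpy, and minus the temperature times the entropy, each as a change. This step's barrier goes from 6.6 kcal/mol in electronic energy to 18.2 kcal/mol in free energy: by +11.6 kcal/mol. At the saddle point the two partners travel and tumble as one body; the free motion that is lost shows in the entropy term, +11.1 kcal/mol by itself. Four in five of 167 counted steps of the class show a correction from +11.6 kcal/mol to +13.7 kcal/mol, median +12.6 kcal/mol; this step's correction lies at the lower end of that range. A margin of 1.1 kcal/mol around the electronic barrier plus 12.6 kcal/mol took in at least four in five of these steps: keep it for a further step. The rule's answer for this step is 19.2 kcal/mol, the calculated barrier 18.2 kcal/mol; they part by 1.0 kcal/mol: inside the margin.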